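Start with what sits on the reacting carbons. In `FC(F)(F)[C@H:5]([CH2:1][CH:6]=[CH2:4])[CH:7]=[CH2:8]` the trifluoromethyl group hangs on C5, a saturated carbon that also carries a hydrogen, the vinyl group made of C7 and C8, and the methylene C1 of an allyl group. The six reacting carbons make up a chain with an alkene at each end. To reach `FC(F)(F)/[CH:5]=[CH:7]/[CH2:8][CH2:4][CH:6]=[CH2:1]`, C1-C5 breaks and C4-C8 forms. C6-C1 rises to a double bond and C5-C7 rises to a double bond. C4-C6 drops to a single bond and C7-C8 drops to a single bond. The trifluoromethyl group ends up on an alkene carbon. The six reacting atoms form a ring at the transition state, and on the path studied that ring has the boat shape.

The forecaster reasoned that the boat would put the two allyl parts eclipsed over one another, and it expected this to cost energy against a chair. The forecaster thought the trifluoromethyl group could do nothing much to help the partly bonded ring. It expected the barrier to lie close to that of the unsubstituted boat rearrangement or somewhat above. For the reaction energy, the forecaster argued that the disubstituted internal alkene of the product should pay for the reluctance of the trifluoromethyl group to sit on an alkene carbon, so it expected a mild release of energy.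

A word on conventions: energies are given in electronic energy at ωB97M-V/def2-TZVP//B3LYP-D3(BJ)/def2-SVP in the gas phase, unless something else is named, and a barrier is counted from the reactant at its lowest located minimum. The calculation gives a barrier of 46.8 kcal/mol in electronic energy above the reactant at its lowest located minimum at ωB97M-V/def2-TZVP//B3LYP-D3(BJ)/def2-SVP in the gas phase. On the height, the blind forecast of 40.0 kcal/mol for the barrier in electronic energy above the reactant at its lowest located minimum at ωB97M-V/def2-TZVP//B3LYP-D3(BJ)/def2-SVP in the gas phase came out 6.8 kcal/mol too low. For the balance of the two sides, the blind forecast of -3.5 kcal/mol for the reaction energy in electronic energy between the separate, relaxed molecules of the two sides at ωB97M-V/def2-TZVP//B3LYP-D3(BJ)/def2-SVP in the gas phase came out 4.1 kcal/mol too low.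

The same saddle point can be quoted in other kinds of energy. With the vibrations counted at rest, going from electronic energy to electronic energy with zero-point energy lowers the barrier by 1.2 kcal/mol. The enthalpy of activation is the difference in heat content between the transition state and the reactant, thermal energy included. For this step, going from electronic energy to enthalpy lowers the barrier by 1.7 kcal/mol. Next, going from electronic energy to free energy (harmonic, 1 atm) moves the barrier by 0.0 kcal/mol, which counts as about the same. With the soft vibrations treated separately, the calculation gives a barrier of 46.4 kcal/mol in free energy (low modes after Grimme, 1 atm) above the reactant at its lowest located minimum at ωB97M-V/def2-TZVP//B3LYP-D3(BJ)/def2-SVP in the gas phase. With the other standard state, the calculation gives a barrier of 46.4 kcal/mol in free energy (low modes after Grimme, 1 M) above the reactant at its lowest located minimum at ωB97M-V/def2-TZVP//B3LYP-D3(BJ)/def2-SVP in the gas phase.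

Then there is the starting point of the count. Counted from where the path itself begins, the calculation gives a barrier of 45.9 kcal/mol in electronic energy above the minimum at the reactant end of the path at ωB97M-V/def2-TZVP//B3LYP-D3(BJ)/def2-SVP in the gas phase.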